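`C/[CH:8]=[CH:7]/[CH:5]=[CH:3]/Cl.FC(F)(F)[CH:2]=[O:6]`

Let us start with the ring of atoms in which the bonds change: C2, C3, C5, C7, C8 and O6. At the saddle point these reacting atoms form a ring of six atoms, and the arrangement is exo. We draw the two partners side by side: the diene `C/[CH:8]=[CH:7]/[CH:5]=[CH:3]/Cl`, with chlorine on C3 and a methyl group on C8, and the aldehyde `FC(F)(F)[CH:2]=[O:6]`, with the trifluoromethyl group on C2.

Now we read the changes off the drawings. C3-C2 forms and C8-O6 forms, which makes two new bonds. C3-C5 drops to a single bond, and C7-C8 drops to a single bond as well. C5-C7 rises to a double bond. C2-O6 drops to a single bond. What we get is `C[C@@H:8]1[CH:7]=[CH:5][C@H:3](Cl)[C@@H:2](C(F)(F)F)[O:6]1`, a ring with oxygen in it, where the chlorine and the trifluoromethyl group stand on neighbouring carbons.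

The drawings say nothing about energy, and here we need a convention: what follows is electronic energy at B3LYP-D3(BJ)/def2-SVP in the gas phase wherever nothing else is named, with each barrier counted from the separated molecules. The saddle point and the minima on both sides were optimised at this level, and every other level we name is a single point on those structures.

How high is the barrier at the geometry's own level? For this step the calculation finds a 10.9 kcal/mol barrier in electronic energy above the separated molecules at B3LYP-D3(BJ)/def2-SVP in the gas phase. And where does the product lie? Across the step we have a -33.8 kcal/mol reaction energy in electronic energy between the separate, relaxed molecules of the two sides at B3LYP-D3(BJ)/def2-SVP in the gas phase.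

What remains when the dispersion term is left away? We then have a 19.6 kcal/mol barrier in electronic energy above the separated molecules at B3LYP/def2-SVP//B3LYP-D3(BJ)/def2-SVP in the gas phase. As for the term itself, at B3LYP-D3(BJ)/def2-SVP, in electronic energy, the D3(BJ) dispersion term lowers the barrier, counted from the separated molecules, by 8.7 kcal/mol. The product side then comes with a -25.6 kcal/mol reaction energy in electronic energy between the separate, relaxed molecules of the two sides at B3LYP/def2-SVP//B3LYP-D3(BJ)/def2-SVP in the gas phase.

What does the third level make of the same step? Its single points yield a 20.4 kcal/mol barrier in electronic energy above the separated molecules at ωB97X-D/def2-TZVP//B3LYP-D3(BJ)/def2-SVP in the gas phase, alongside a -31.0 kcal/mol reaction energy in electronic energy between the separate, relaxed molecules of the two sides at ωB97X-D/def2-TZVP//B3LYP-D3(BJ)/def2-SVP in the gas phase. Against the geometry's own level, in electronic energy in the gas phase, the change from B3LYP-D3(BJ)/def2-SVP to ωB97X-D/def2-TZVP//B3LYP-D3(BJ)/def2-SVP raises the barrier, counted from the separated molecules, by 9.6 kcal/mol.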